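Beside the moving bond of `c1(cc(-c2ccccc2Cl)oc2[c:8]([c:3](cc(c12)O)O)[NH:5][C:1]([c:4]1ccc(C)c[cH:7]1)=[O:6])=O`, case A, you find a methyl-bearing benzene ring, joined to carbonyl carbon C1 through C4, and on N5 a hydrogen, H5, along with a fused oxygen-containing ring system, joined through C8. Both ring neighbours of C8 carry oxygen: C3 holds a hydroxy group, and the other neighbour holds the ring oxygen of the fused system. Now look at `[NH:12]([C:10](CCCN1C(=O)c2ccccc2C1=O)=[O:9])[c:13]1c(C)cc(Cl)cc1`, case B. Its carbonyl carbon C10 holds a methylene chain ending at a phthalimide nitrogen, while N12 holds H12 and, through C13, a chlorinated benzene ring. That ring has a methyl group on one neighbour of C13 and a bare ring carbon on the other.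

What is alike? Each moving part is a secondary amide, with a carbonyl oxygen and a nitrogen bearing its hydrogen and an aryl ring. What differs? Case A has an aryl ring on the carbonyl carbon and oxygen on both flanks of C8, whereas case B has an alkyl chain there and a methyl group on a single flank. The step, each time, is a turn about the bond from carbon to nitrogen in an N-aryl amide. Where do the figures come from? OrbMol v2 (a neural network potential) gave energies and geometries.

Follow case A first. In the form it leaves C8 of case A stands on the side of O6, and in the form it reaches H5 does. How do the groups on nitrogen travel? At the transition state the torsion angle O6-C1-N5-H5 of case A comes to 57°; it is about -160° in the form it leaves and about 0° in the form it reaches. The dihedral angle O6-C1-N5-C8 of case A goes from about 0° in the form it leaves to -61° in the transition state and to about -150° in the form it reaches. At the saddle point C8 and H5 of case A straddle the carbonyl plane and lean toward O6. What happens to the amide bond itself? C1-N5 of case A reads 1.46 Å in the transition structure, against 1.37 Å in the form it leaves and 1.38 Å in the form it reaches. And the nitrogen? The angle sum at N5 of case A is 357° in the form it leaves, about 325° in the transition structure and 354° in the form it reaches. What about the link to the ring on the carbonyl side? In the form it leaves C1-C4 of case A is 1.50 Å, at the transition state 1.48 Å, in the form it reaches 1.50 Å. The departure from flat about C4-C1 of case A reads about 5° in the transition structure, against about 25° in the form it leaves and about 35° in the form it reaches. And the ring on nitrogen? At the saddle point the tilt about N5-C8, counted from flat, of case A comes to about 90°; it is about 60° in the form it leaves and about 60° in the form it reaches.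

What was the model trained on? The potential mimics ωB97M-V in def2-TZVPD. What energy do you read, and where is zero? The zero is the first minimum, in gas-phase electronic energy. The climb costs you a barrier of 15.5 kcal/mol for case A. Each barrier comes from one starting conformer only. The end of case A lies 2.7 kcal/mol above the start. The same profile gives a barrier of 12.8 kcal/mol for the way back of case A.

Turn to case B. The side of O9 of case B is held by C13 in the form it leaves and by H12 in the form it reaches. C10-N12 of case B goes from 1.37 Å in the form it leaves to 1.44 Å in the transition state and to 1.36 Å in the form it reaches. The group joined through C13-N12 of case B turns as well. Here the climb costs a barrier of 21.5 kcal/mol for case B. The end of case B lies 2.9 kcal/mol above the start.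

Set the pair side by side. Case A passes over a barrier 6.0 kcal/mol lower than that of case B. How far can you read that gap? These are different molecules, so a gap in barrier need not come from the axis alone. How many routes were followed? Each molecule has a single located saddle point here, and more may exist.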